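Look at the reactant as drawn, `Clc1ccc(/[CH:2]=[CH:6]\[CH2:1][O:4][CH:8]=[CH2:7])cc1`, and ask what sits on the reacting atoms. C2 carries the chlorophenyl ring and is doubly bonded to C6. C6 is joined to the methylene carbon C1, and C1 hangs on the ether oxygen O4. On the other side of O4 you find a vinyl group, C8 and then the terminal methylene C7. The chlorine stands at the opposite end of the ring from C2, away from every reacting atom.

Now compare with the product, `Clc1ccc([C@H:2]([CH2:7][CH:8]=[O:4])[CH:6]=[CH2:1])cc1`. What has to happen? C7-C2 forms. O4-C1 breaks. C8-O4 rises to a double bond, giving the aldehyde, and C1-C6 rises to a double bond, giving the new vinyl group. C7-C8 drops to a single bond, and C6-C2 drops to a single bond. C2 ends as a stereocentre that bears the aryl ring. At the transition state the reacting atoms form a ring of six atoms, and its shape is a boat.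

What would you say about this with no computer at hand? A forecaster who saw only the structures expected a single pass over one transition state with no intermediate. The forecaster reasoned that the carbonyl bond growing at O4 and C8 should loosen the allylic carbon-oxygen bond, so that the breaking bond would run ahead of the forming one. It thought that the aryl group on C2 could support this by stabilising partial radical or cationic character there. The forecaster judged the boat to be less favourable than a chair, and it reasoned that the lost conjugation of the aryl group with the double bond should raise the barrier further. The position of the transition state was guessed to be central.

Before you follow the path, two conventions. For the energies, the level is B3LYP-D3(BJ)/def2-SVP in the gas phase and the energies are given in electronic energy, unless something else is named; a barrier is counted from the minimum at the reactant end of the path. For the bonds, the bond orders are of Wiberg's kind, in the IAO basis and the charges are IAO charges.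

Start near the reactant end and look at the two bonds that are made and broken: at 23% of the stretch of the path in which the bonds change the electronic energy at B3LYP-D3(BJ)/def2-SVP in the gas phase is 29.6 kcal/mol above the minimum at the reactant end of the path, with C7-C2 at 2.67 Å (bond order 0.11), O4-C1 at 1.81 Å (0.60). Where is the top of the climb? In the calculation the transition state comes at 41% of the stretch of the path in which the bonds change. The climb itself comes out as a barrier of 33.2 kcal/mol in electronic energy above the minimum at the reactant end of the path at B3LYP-D3(BJ)/def2-SVP in the gas phase, and a single-point energy on the same geometry yields a barrier of 40.4 kcal/mol in electronic energy above the minimum at the reactant end of the path at ωB97M-V/def2-TZVP//B3LYP-D3(BJ)/def2-SVP in the gas phase. On the height, the blind forecast of 35.0 kcal/mol for the barrier in electronic energy above the minimum at the reactant end of the path at B3LYP-D3(BJ)/def2-SVP in the gas phase lies 1.8 kcal/mol over the calculated value and counts as a hit.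

How does the saddle point sit among the bond changes? The blind forecast that the transition state would be central holds: judged by how far the bond changes have come, the transition state is central. Next, look for the place at which each of the two bonds passes the midpoint of its own change. The computed bond orders say that O4-C1 reaches half of its change at 31% of the stretch of the path in which the bonds change, while C7-C2 reaches half of its change at 60% of that stretch. Turning to the sequence: the blind forecast that O4-C1 would change before C7-C2 along the path holds: along the path O4-C1 changes before C7-C2.

Now go to the product end and look again at the same two bonds: at 97% of the stretch of the path in which the bonds change the electronic energy at B3LYP-D3(BJ)/def2-SVP in the gas phase is 6.8 kcal/mol above the minimum at the reactant end of the path, with C7-C2 at 1.72 Å (bond order 0.88), O4-C1 at 2.51 Å (0.02). One question is left, the number of stages in the path. The blind forecast that the path would run in one stage holds: the path has a single stage.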